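`C[N:5](C)C.CCC[C@@H:3](C)[F:8]`

Let me read the drawing. C3 carries F8, a methyl group, a propyl chain and one hydrogen. N5 carries three methyl groups and nothing else. Here is the step: `C[N:5](C)C.CCC[C@@H:3](C)[F:8]>>CCC[C@H:3](C)[N+:5](C)(C)C.[F-:8]`. The step drawn here, read from left to right, is a Menshutkin reaction (an amine with an alkyl halide).

Two bonds are at stake. N5-C3 forms. C3-F8 breaks. Both partners on the left are neutral. On the right N5 has four carbon neighbours and a positive charge, and F8 stands alone as an anion.

Now the forecaster's reasoning from these structures. The forecaster reasoned that fluoride would leave poorly from a strong carbon-fluorine bond. It reasoned that neutral partners would have to give separated charges. The forecaster judged that a secondary carbon would add to the barrier. The forecaster concluded that the barrier would be high. The forecaster argued that the carbon-fluorine bond would stretch only once the nitrogen had pushed in. It expected N5-C3 to run ahead of C3-F8. The forecaster reasoned that the reaction would be uphill in electronic energy. It expected a late transition state on both counts. It pictured one passage over one saddle because a displacement would have no reason to pause.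

Now I walk the path. I fix my terms: barriers are counted from the complex of the two partners; unless something else is named they are given in electronic energy, in a conductor-like polarizable continuum model of acetonitrile, at B3LYP-D3(BJ)/ma-def2-SVP (with p functions on hydrogen); the geometries were optimised in that medium too. The bond orders are of Wiberg's kind, in the IAO basis and the charges are IAO charges.

I watch N5-C3 and C3-F8 now. 5% into the stretch of the path in which the bonds change, the electronic energy at B3LYP-D3(BJ)/ma-def2-SVP (with p functions on hydrogen) in a conductor-like polarizable continuum model of acetonitrile stands at 9.9 kcal/mol above the complex of the two partners; N5-C3 is 2.67 Å long (bond order 0.04), C3-F8 is 1.58 Å long (0.70).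

Where does the transition state lie? The transition state lies at 49% of the stretch of the path in which the bonds change.

How high is that saddle? I take a 33.3 kcal/mol barrier in electronic energy above the complex of the two partners at ωB97M-V/def2-TZVP//B3LYP-D3(BJ)/ma-def2-SVP (with p functions on hydrogen) in a conductor-like polarizable continuum model of acetonitrile from the calculation. The path itself shows a 25.7 kcal/mol barrier in electronic energy above the complex of the two partners at B3LYP-D3(BJ)/ma-def2-SVP (with p functions on hydrogen) in a conductor-like polarizable continuum model of acetonitrile. The blind forecast of 35.0 kcal/mol for the barrier in electronic energy above the complex of the two partners at B3LYP-D3(BJ)/ma-def2-SVP (with p functions on hydrogen) in a conductor-like polarizable continuum model of acetonitrile was 9.3 kcal/mol too high.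

Now the position of the saddle. The blind forecast that the transition state would be late does not hold: the two forming and breaking bonds have made 54% of their change in bond order at the transition state, on average: by that measure (under 40% early, over 60% late) it is central; where it lies on the way, in per cent of the stretch, is another measure.

Do N5-C3 and C3-F8 change together or one after the other? The blind forecast that N5-C3 would change before C3-F8 along the path does not hold: along the path N5-C3 lags behind C3-F8. Bond by bond, C3-F8 reaches half of its change at 34% of the stretch of the path in which the bonds change, and N5-C3 reaches half of its change at 59% of that stretch. C3-F8 is further along than N5-C3 at the transition state.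

As for the shape of the whole path, the blind forecast that the path would run in one stage holds: the path runs in one stage.

Past the saddle I check N5 and F8 again. 76% into the stretch of the path in which the bonds change, the electronic energy at B3LYP-D3(BJ)/ma-def2-SVP (with p functions on hydrogen) in a conductor-like polarizable continuum model of acetonitrile stands at 19.9 kcal/mol above the complex of the two partners; N5-C3 is 1.96 Å long (bond order 0.62), C3-F8 is 2.39 Å long (0.07). The point at 76% of that stretch is not the path's end: its energy stands 22.1 kcal/mol above the minimum at the product end of the path. The calculation gives a reaction energy of -2.2 kcal/mol in electronic energy between the minima at the two ends of the path at B3LYP-D3(BJ)/ma-def2-SVP (with p functions on hydrogen) in a conductor-like polarizable continuum model of acetonitrile.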